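`COC(=O)[c:4]1nc[cH:1][n:5][n:2]1.Cl[C:7]#[CH:3]`

I read the groups on the reacting atoms first. The ester group sits on C4, right beside N2, in `COC(=O)[c:4]1nc[cH:1][n:5][n:2]1`. C1 carries a hydrogen and is bonded to N5. N2 and N5 are bonded to each other. The partner is `[CH:3]#[C:7]Cl`: chlorine on C7, a hydrogen on C3. I write the step down whole: `COC(=O)[c:4]1nc[cH:1][n:5][n:2]1.Cl[C:7]#[CH:3]>>COC(=O)[c:4]1nc[cH:1][c:7](Cl)[cH:3]1.[N:5]#[N:2]`. Two bonds form, C4-C3 and C1-C7. Two bonds break, C4-N2 and N5-C1. I fix that and move on.

The step drawn here, read from left to right, is a Diels-Alder reaction of a triazine or pyridazine with an alkyne in which dinitrogen leaves in the same kinetic step. From the saddle point the path followed at this level leads down to the aromatic ring and N2 and passes the bicyclic adduct's geometry without stopping at a minimum.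

So what height should I look for? The forecaster reasoned that the ester group would lower the acceptor orbital of the ring. It reasoned that the three ring nitrogens would leave that ring cheap to disrupt. The forecaster assumed that an alkyne would be a poorer partner than a strained alkene. It judged that the forming carbon-carbon bonds would set the barrier and that the loss of dinitrogen would add little. For the whole step, the forecaster reasoned that the new ring, the new single bonds and the expelled dinitrogen would each release energy.

Now I need a number. Barriers are counted from the separated molecules; unless something else is named they are given in electronic energy, in the gas phase, at ωB97M-V/def2-TZVP//B3LYP-D3(BJ)/def2-SVP. The calculation gives a barrier of 22.5 kcal/mol in electronic energy above the separated molecules at ωB97M-V/def2-TZVP//B3LYP-D3(BJ)/def2-SVP in the gas phase. The blind forecast of 27.0 kcal/mol for the barrier in electronic energy above the separated molecules at ωB97M-V/def2-TZVP//B3LYP-D3(BJ)/def2-SVP in the gas phase lies 4.5 kcal/mol over the calculated value.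

I keep this saddle point and change the kind of energy, one term at a time. Zero-point energy comes in here: I write down a barrier of 23.0 kcal/mol in electronic energy with zero-point energy above the separated molecules at ωB97M-V/def2-TZVP//B3LYP-D3(BJ)/def2-SVP in the gas phase. The enthalpy of activation is the heat content of the saddle point minus that of the separated molecules, with zero-point and thermal terms included. For that quantity I note a barrier of 22.3 kcal/mol in enthalpy above the separated molecules at ωB97M-V/def2-TZVP//B3LYP-D3(BJ)/def2-SVP in the gas phase. Free energy is next, and I take a barrier of 34.5 kcal/mol in free energy (harmonic, 1 atm) above the separated molecules at ωB97M-V/def2-TZVP//B3LYP-D3(BJ)/def2-SVP in the gas phase. Going from electronic energy to free energy (harmonic, 1 atm) at B3LYP-D3(BJ)/def2-SVP in the gas phase raises the barrier, counted from the separated molecules, by 12.0 kcal/mol. With the treatment of low modes changed, I have a barrier of 34.8 kcal/mol in free energy (low modes after Grimme, 1 atm) above the separated molecules at ωB97M-V/def2-TZVP//B3LYP-D3(BJ)/def2-SVP in the gas phase. Then the standard state: I record a barrier of 32.6 kcal/mol in free energy (harmonic, 1 M) above the separated molecules at ωB97M-V/def2-TZVP//B3LYP-D3(BJ)/def2-SVP in the gas phase. Both changes at once leave me with a barrier of 32.9 kcal/mol in free energy (low modes after Grimme, 1 M) above the separated molecules at ωB97M-V/def2-TZVP//B3LYP-D3(BJ)/def2-SVP in the gas phase.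

That settles the kinds of energy. I go back to electronic energy and change the method on the same geometries. The barrier in electronic energy above the separated molecules in the gas phase, always with the saddle point and the minima on both sides as optimised at B3LYP-D3(BJ)/def2-SVP, comes to 18.9 kcal/mol at B3LYP-D3(BJ)/def2-SVP, 25.8 kcal/mol at B3LYP/6-31G(d), 18.4 kcal/mol at PBE0-D3(BJ)/def2-TZVP and 22.5 kcal/mol at ωB97M-V/def2-TZVP. Going from B3LYP-D3(BJ)/def2-SVP to B3LYP/6-31G(d)//B3LYP-D3(BJ)/def2-SVP, in electronic energy in the gas phase, raises the barrier, counted from the separated molecules, by 6.9 kcal/mol. Going from B3LYP-D3(BJ)/def2-SVP to PBE0-D3(BJ)/def2-TZVP//B3LYP-D3(BJ)/def2-SVP, in electronic energy in the gas phase, moves the barrier, counted from the separated molecules, by 0.5 kcal/mol, which counts as about the same.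

Where does the step lead? The path ends with a reaction energy in electronic energy between the minima at the two ends of the path at ωB97M-V/def2-TZVP//B3LYP-D3(BJ)/def2-SVP in the gas phase that comes to -111.1 kcal/mol. The geometry's own level has a reaction energy in electronic energy between the minima at the two ends of the path at B3LYP-D3(BJ)/def2-SVP in the gas phase that comes to -108.2 kcal/mol. The free molecules show a reaction energy in electronic energy between the separate, relaxed molecules of the two sides at ωB97M-V/def2-TZVP//B3LYP-D3(BJ)/def2-SVP in the gas phase that comes to -114.1 kcal/mol. The blind forecast of -75.0 kcal/mol for the reaction energy in electronic energy between the separate, relaxed molecules of the two sides at ωB97M-V/def2-TZVP//B3LYP-D3(BJ)/def2-SVP in the gas phase lies 39.1 kcal/mol over the calculated value.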